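Start with what the drawn structures show. The reactant `C=[C:8]1O[N:4]=[C:9](N)[N:3]1C` is a five-membered ring. C8 bears a methylene group outside the ring and is bonded to the ring oxygen and to N3. N3 carries a methyl group. C9 carries an amino group and sits between N3 and N4, and N4 is bonded to the ring oxygen. In the product `C=[C:8]1O[N:4]1/[C:9](N)=[N:3]/C` the ring holds only C8, the oxygen and N4, and the carbon C9 hangs from N4 as a side chain.

Which bonds have to change for that? C8-N4 forms. N3-C8 breaks. N3-C9 rises to a double bond, and C9-N4 drops to a single bond. At the saddle point the reacting atoms C8, N4, C9 and N3 form a ring of four atoms.

The saddle point and the minima on both sides of it were optimised at B3LYP-D3(BJ)/def2-SVP; the other levels are single points on those geometries. How high is the barrier, and how much does the number depend on the level that is named with it? Before any energy can be read, the convention has to be known: energies are given in electronic energy at B3LYP-D3(BJ)/def2-SVP in the gas phase, unless something else is named, and a barrier is counted from the minimum at the reactant end of the path.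

What does a change of level do to the barrier? For the first of the other levels, going from B3LYP-D3(BJ)/def2-SVP to M06-2X/def2-TZVP//B3LYP-D3(BJ)/def2-SVP, in electronic energy in the gas phase, moves the barrier, counted from the minimum at the reactant end of the path, by 0.9 kcal/mol, which counts as about the same. For the second, going from B3LYP-D3(BJ)/def2-SVP to ωB97M-V/def2-TZVP//B3LYP-D3(BJ)/def2-SVP, in electronic energy in the gas phase, moves the barrier, counted from the minimum at the reactant end of the path, by 0.8 kcal/mol, which counts as about the same.

Now the barriers themselves, in the same order of levels. According to the calculation, the barrier in electronic energy above the minimum at the reactant end of the path in the gas phase, always with the saddle point and the minima on both sides as optimised at B3LYP-D3(BJ)/def2-SVP, comes to 82.3 kcal/mol at B3LYP-D3(BJ)/def2-SVP, 83.2 kcal/mol at M06-2X/def2-TZVP and 81.5 kcal/mol at ωB97M-V/def2-TZVP.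

What remains to be asked is where the product lies relative to the reactant. At the geometry's own level the calculation gives a 44.1 kcal/mol reaction energy in electronic energy between the minima at the two ends of the path at B3LYP-D3(BJ)/def2-SVP in the gas phase. Next comes a 41.9 kcal/mol reaction energy in electronic energy between the minima at the two ends of the path at M06-2X/def2-TZVP//B3LYP-D3(BJ)/def2-SVP in the gas phase. The third level yields a 42.2 kcal/mol reaction energy in electronic energy between the minima at the two ends of the path at ωB97M-V/def2-TZVP//B3LYP-D3(BJ)/def2-SVP in the gas phase.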